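`[H]/N=[C:3](/N)[CH:2]=O.C[CH2:6]C`

Four bonds have to change here, C6-C2, H6-C3, C6-H6 and C3-C2: read them off the reaction as drawn, `[H]/N=[C:3](/N)[CH:2]=O.C[CH2:6]C>>C[CH:6](C)[CH:2]=O.[H]/N=[CH:3]/N`. A carbon-carbon bond forms, a carbon-hydrogen bond forms, a carbon-carbon bond breaks and a carbon-hydrogen bond breaks: this pattern the step shares with the other members of its class, steps that start from two molecules, all from a public data set, all recomputed at one level. In the steps of one class the same bonds change and the same ones share an atom; the members have at most 10 non-hydrogen atoms. Who are the partners? One is an amidine: its carbon C3 carries a double bond to an imine nitrogen, a single bond to an amino group, and a bond to the formyl carbon C2, which bears an oxygen and one hydrogen. The other partner is propane, and you want its middle carbon, C6, which bears two methyl groups, H6 and one further hydrogen. What happens between them? C6-H6 breaks and C3-C2 breaks, while in the same step C6-C2 forms and H6-C3 forms. At the saddle point, C3, C2, C6 and H6 make up a ring of four atoms. What do you get? The new C6-C2 bond gives an aldehyde, with the formyl group now on C6, and the new H6-C3 bond gives formamidine, where C3 now bears the former H6 in place of the formyl group. Both barriers count from the separated molecules, at B3LYP-D3(BJ)/def2-SVP in the gas phase, with geometries and harmonic frequencies of that level; in this class two molecules meet at the saddle point. No vibration is ever at rest; what all of them keep at absolute zero is the zero-point energy, and its change enters the barrier. -1.0 kcal/mol: that is the correction of this step, whose barrier is 74.4 kcal/mol in electronic energy and 73.4 kcal/mol with zero-point energy. Among 85 steps of this class the correction runs from -2.5 kcal/mol to -0.6 kcal/mol in four cases of five, with -1.5 kcal/mol as its median; the step told here lies inside that range. Taking 1.5 kcal/mol off the electronic barrier of each of these steps gave the one with zero-point energy to within 1.0 kcal/mol in at least four cases in five: the margin to keep. 74.4 kcal/mol less 1.5 kcal/mol leaves 72.9 kcal/mol; computed: 73.4 kcal/mol; the gap, 0.5 kcal/mol, lies inside the margin.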